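Student: How do I estimate the barrier and the saddle-point geometry when an alkyl group and a hydrogen both change places in one step?

Here is the problem as it is set. The reaction is `[H]/[N:1]=[CH:2]/[C:4](N)([CH3:8])[CH:5](C)C>>C[CH:5](C)[CH:2]([NH2:1])[C:4](N)=[CH2:8]`. Wanted are the barrier and the four lengths C2-C5, N1-H8, C5-C4 and C8-H8 at the transition state. On the convention: the level is B3LYP-D3/TZVP in the gas phase and the energies are given in electronic energy, unless something else is named; a barrier is counted from the reactant as the data set optimised it on its own. The saddle point and the energies, at B3LYP-D3/TZVP, come from the RGD1 data set, which assigned the saddle point to this reaction with a trained classifier and reports no path followed from it at a DFT level; ours, on the data set's geometries, are the bond orders and charges, at B3LYP-D3(BJ)/def2-SVP.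

Begin with the drawn structures. The reactant is an imine whose carbon C2 is bonded to the quaternary carbon C4. C4 bears an amino group, the methyl carbon C8 and the isopropyl carbon C5. In the product C5 is bonded to C2, and N1 carries the former H8. Reading the two drawings side by side, C2-C5 forms and N1-H8 forms, while C5-C4 breaks and C8-H8 breaks. C4-C8 rises to a double bond, and C2-N1 drops to a single bond. The reacting atoms N1, C2, C5, C4, C8 and H8 make up a ring of six atoms at the saddle point.

What would a solver guess from the structures alone? The forecaster pictured the isopropyl carbon as a bridging alkyl group between its old and its new partner, so the forming carbon-carbon contact should be long. The forecaster reasoned that the carbon losing the isopropyl group would become cation-like and that the neighbouring amino lone pair would steady it. It thought the hydrogen shift would come somewhat behind the carbon shift, since the carbon shift was thought to create the electron demand. The methyl carbon-hydrogen bond was therefore expected to be stretched but short of the middle of its breaking. The forecaster judged that the cyclic array and a poorly aligned methyl hydrogen would make the barrier greater than that of an ordinary single sigmatropic shift.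

Now the geometry. The calculation places the saddle point with 2.31 Å for C2-C5 and 1.07 Å for N1-H8 and 1.92 Å for C5-C4 and 1.96 Å for C8-H8 at the transition state. On the new carbon-carbon contact: the forecast of 2.20 Å for C2-C5 came out 0.11 Å too short, which counts as a hit. On the methyl bond to hydrogen: the forecast of 1.45 Å for C8-H8 came out 0.51 Å too short.

How far has each bond come? A word on terms: by bond order is meant the Wiberg bond order in the IAO basis, by charge the IAO charge, at B3LYP-D3(BJ)/def2-SVP on the data set's geometries. For the two bonds of the migrating carbon, C2-C5 has made 21% of its change in bond order at the transition state, and C5-C4 has made 43% of its change in bond order. For the two bonds of the hydrogen, C8-H8 has made 82% of its change in bond order, and N1-H8 has made 77% of its change in bond order. Setting hydrogen against carbon on the breaking side: C8-H8 is further along than C5-C4 at the transition state. On the forming side: at the transition state, N1-H8 is further along than C2-C5. The forecaster's guess that the hydrogen shift would come behind the carbon shift therefore did not hold. Over the whole set, the four forming and breaking bonds have made 56% of their change in bond order on average at the transition state, and the saddle point is central.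

Where does the charge sit? The calculation gives a charge of -0.67 e on C8 at the transition state and a charge of 0.15 e on C4. Between these two atoms it finds a C4-C8 bond order of 1.21, and for the imine bond a C2-N1 bond order of 1.52.

Last, the energies. The calculation gives a barrier in electronic energy at B3LYP-D3/TZVP in the gas phase (above the reactant as the data set optimised it on its own) that comes to 77.9 kcal/mol. On the height: the blind forecast of 55.0 kcal/mol for the barrier in electronic energy at B3LYP-D3/TZVP in the gas phase (above the reactant as the data set optimised it on its own) came out 22.9 kcal/mol too low. For the two sides the calculation gives a reaction energy in electronic energy at B3LYP-D3/TZVP in the gas phase (between the molecules of the two sides, each as the data set optimised it on its own) that comes to -0.2 kcal/mol. The way back has a 78.1 kcal/mol reverse barrier in electronic energy at B3LYP-D3/TZVP in the gas phase (above the product as the data set optimised it on its own).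

Answer: a barrier of 77.9 kcal/mol in electronic energy at B3LYP-D3/TZVP in the gas phase (above the reactant as the data set optimised it on its own); C2-C5 at 2.31 Å and N1-H8 at 1.07 Å and C5-C4 at 1.92 Å and C8-H8 at 1.96 Å at the transition state.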